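The bonds to be made and broken stand in `O=[c:3]1[o:5][n:6][c:4](-[c:8]2ccc(Br)nc2)[o:2]1>>O=[C:3]=[O:5].Brc1cc[c:8]([N:6]=[C:4]=[O:2])cn1`: C8-N6 forms, C8-C4 breaks, N6-O5 breaks and C3-O2 breaks. The reactant is built on a five-membered ring of two carbon atoms, two oxygen atoms and one nitrogen atom. Within that ring, C3 is a carbonyl carbon, holding its exocyclic oxygen and single bonds to O5 and O2; O5 is joined to N6, N6 is double-bonded to C4, and C4 is joined to O2. C4 carries a pyridine ring, attached through its carbon C8. One ring carbon separates C8 from the pyridine nitrogen, and a bromine atom stands on the ring carbon next to that nitrogen, para to C8. Two molecules come out of the reaction. C3 leaves with its exocyclic oxygen and O5 as carbon dioxide, and O5-C3 rises to a double bond. The other product is an isocyanate: N6 now bears the pyridine ring at C8 and stays double-bonded to C4, and C4-O2 rises to a double bond.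

50 reactions that we have computed ourselves make up a card (a summary in numbers, counted over reactions of one class) of this reaction's class: each is, as drawn, a loss of carbon dioxide from a dioxazolone to an isocyanate (the Lossen type); they all start from a 1,4,2-dioxazol-5-one whose position 3 bears a pyridin-3-yl ring with a group at its own position 6. All energies here are electronic, at ωB97M-V/def2-TZVP//B3LYP-D3(BJ)/def2-SVP in the gas phase, and a barrier is measured from the minimum at the reactant end of the path. 44.5 kcal/mol is the card's median barrier, and 44.1 kcal/mol to 45.0 kcal/mol holds eight of ten of its barriers. The card checks itself: one member is left out and estimated by the median of the rest, and so each in turn; the mean miss is 0.3 kcal/mol, and for 100% of the members the estimate comes within two kcal/mol. Left out in its turn, this reaction is given 44.5 kcal/mol. The calculation on this reaction itself puts the barrier at 44.2 kcal/mol. Against the card's middle eight tenths this barrier lies at the span's lower edge, within 0.1 kcal/mol of that end. The estimate came out 0.3 kcal/mol too high, a miss about as large as the card's mean error of 0.3 kcal/mol. At the saddle point, for C8-N6 eight of ten of the card's reactions have 2.13 Å to 2.16 Å, the card estimates 2.15 Å, and the calculation gives 2.16 Å; for C8-C4 eight of ten of the card's reactions have 1.52 Å to 1.53 Å, the card estimates 1.52 Å, and the calculation gives 1.52 Å; for N6-O5 eight of ten of the card's reactions have 1.91 Å to 1.95 Å, the card estimates 1.93 Å, and the calculation gives 1.92 Å; for C3-O2 eight of ten of the card's reactions have 2.06 Å to 2.20 Å, the card estimates 2.13 Å, and the calculation gives 2.20 Å.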